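Question: from `C=[C:3]1[C:6](C)=[C:4](N)C[NH:8]1`, how do the two computed paths for the ring contraction to an aziridine bearing an allene side chain compare in barrier and in the make-up of their transition states?

Read the structure as drawn. The starting molecule is a five-membered ring. C3 carries a methylene group outside the ring and is bonded to the ring nitrogen N8. C6 carries a methyl group and is doubly bonded to C4, which carries an amino group. A ring methylene group links C4 and N8. Both paths change the same bonds: N8-C4 forms and N8-C3 breaks. C4-C6 drops to a single bond, and C3-C6 rises to a double bond. The result is a three-membered ring of C4, N8 and the methylene carbon, with a chain of cumulated double bonds attached at C4. In each transition state the reacting atoms form a ring of four atoms. Path 1 is written `C=[C:3]1[C:6](C)=[C:4](N)C[NH:8]1>>C=[C:3]=[C:6](C)[C:4]1(N)C[NH:8]1` and ends at `C=[C:3]=[C:6](C)[C:4]1(N)C[NH:8]1`, with the configuration at C4 left open. Path 2 ends at `C=C=C(C)[C@@]1(N)CN1`, with that configuration fixed in the drawing. The two paths are one and the same reaction, which gives both enantiomers, and any gap between their numbers comes only from the shapes of the structures computed, not from the hand or stereo mark drawn.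

From the structures alone, the forecaster reasoned that the two paths would be mirror images of one another. It reasoned that the starting molecule has no handedness, so closure of N8 onto either side of C4 should pass through mirror-image saddle points. Mirror-image structures were expected to have equal energies, with no chiral influence assumed in the calculation. The forecaster expected that neither barrier would lie below the other.

For the energies, barriers are counted from the minimum at the reactant end of the path; unless something else is named they are given in electronic energy, in the gas phase, at ωB97M-V/def2-TZVP//B3LYP-D3(BJ)/def2-SVP. On the barriers, the blind forecast that the two barriers would come out about the same holds: the barrier in electronic energy above the minimum at the reactant end of the path at ωB97M-V/def2-TZVP//B3LYP-D3(BJ)/def2-SVP in the gas phase on path 1, 89.9 kcal/mol, and that on path 2, 89.0 kcal/mol, are about the same. Set side by side, the barrier in electronic energy above the minimum at the reactant end of the path at ωB97M-V/def2-TZVP//B3LYP-D3(BJ)/def2-SVP in the gas phase of path 2 and that of path 1 lie 0.9 kcal/mol apart, which counts as about the same. The verdict of the calculation is that path 2 and path 1 lie close in barrier; as they are the same reaction, there is no winner to name.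

The product ends come next: the reaction energy in electronic energy between the minima at the two ends of the path at ωB97M-V/def2-TZVP//B3LYP-D3(BJ)/def2-SVP in the gas phase on path 1, 45.2 kcal/mol, is lower than that on path 2, 48.2 kcal/mol.

Now to what sets the two saddle points apart. For this, charges are IAO charges and bond orders are Wiberg bond orders in the IAO basis, at B3LYP-D3(BJ)/def2-SVP. As to position on the path, the transition state is central in both paths. Within path 1, at the transition state of path 1, N8-C4 is less advanced than N8-C3. Within path 2, N8-C3 is further along than N8-C4 at the transition state of path 2. For the breaking bond across the two paths, the share of its change in bond order that N8-C3 has made at the transition state of path 1, 76%, and that at the transition state of path 2, 76%, are about the same. For the forming bond, the share of its change in bond order that N8-C4 has made at the transition state of path 2, 38%, is larger than that at the transition state of path 1, 31%.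

The charges on the three atoms that exchange partners remain. At the nitrogen, the charge on N8 at the transition state of path 1, -0.57 e, is more negative than that at the transition state of path 2, -0.54 e. At the carbon that receives it, the charge on C4 at the transition state of path 2, 0.18 e, is more negative than that at the transition state of path 1, 0.21 e. At the carbon that it leaves, the charge on C3 at the transition state of path 2, 0.08 e, is more positive than that at the transition state of path 1, 0.03 e.

At the level of the geometries themselves, the optimised structures show a barrier on path 1 of 86.9 kcal/mol in electronic energy above the minimum at the reactant end of the path at B3LYP-D3(BJ)/def2-SVP in the gas phase. The other route has a barrier on path 2 of 86.0 kcal/mol in electronic energy above the minimum at the reactant end of the path at B3LYP-D3(BJ)/def2-SVP in the gas phase.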